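Notes to self on one step, as drawn: `Clc1ccc([C:8]2=[CH:6][C@H:4]3O[C@@H:1]2[CH:3]=[CH:7]3)cc1>>Clc1ccc(-[c:8]2[cH:6][cH:4]o[cH:1]2)cc1.[CH:7]#[CH:3]`.

The forecaster pictured a bicyclic cage coming apart and a furan ring appearing. Reading the drawing myself: C1 and C4 are the bridgeheads, joined to each other through the ring oxygen. One bridge between them is C3 and C7, linked by a double bond. The other bridge is C8 and C6, also linked by a double bond, and C8 carries the chlorophenyl group. C1-C3 and C4-C7 are the two bonds that break. C3 and C7 leave as acetylene, while C8, C6, C4, the oxygen and C1 remain as a five-membered ring.

As drawn, from left to right, this step is a retro-Diels-Alder loss of an alkyne from a 7-oxanorbornadiene to a furan.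

The forecaster reasoned that opening the cage and gaining the furan should push the step strongly toward the products. It reasoned that setting a small molecule free would push the same way. The forecaster argued that the new pi systems should already be partly present in the two alkene units of the reactant. From this it concluded that the transition state would be early. It expected each bridge bond to be stretched short of what a thermoneutral fragmentation would show. For the height of the climb, the forecaster judged the two bridge bonds to be ordinary carbon-carbon single bonds. It reasoned that acetylene would gain no substituent stabilisation on leaving. From those two points the forecaster inferred a figure for the barrier.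

Now the calculation. The transition state comes with a single imaginary frequency of 557i cm-1, and the path has a single stage.

Take the bridge on the C4 side. The path opens with C4-C7 measuring 1.55 Å at the reactant end of the path and reaches C4-C7 measuring 2.23 Å at the transition state. The forecast of 2.18 Å for C4-C7 is 0.05 Å shorter than the calculated value and counts as a hit.

Then the bridge on the C1 side, which opens with C1-C3 measuring 1.55 Å at the reactant end of the path and reaches C1-C3 measuring 2.10 Å at the transition state. The forecast of 2.22 Å for C1-C3 is 0.12 Å longer than the calculated value and counts as a hit.

Within the imaginary mode itself, C4-C7 makes up 44% of the stretching of the two breaking bonds in the imaginary mode, and C1-C3 makes up 56% of the stretching of the two breaking bonds in the imaginary mode.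

How far have the bonds changed there? By bond order is meant the Wiberg bond order in the IAO basis, by charge the IAO charge, at B3LYP-D3(BJ)/def2-SVP. The bridge bonds keep a C4-C7 bond order of 0.36 at the transition state and a C1-C3 bond order of 0.42. Around the five-membered ring the calculation has a C4-C6 bond order of 1.34, a C8-C1 bond order of 1.25 and a C6-C8 bond order of 1.47. The departing unit shows a C3-C7 bond order of 2.49.

Its two carbons are worth a look as well. The path takes us from C3 with a charge of -0.16 e at the reactant end of the path to C3 with a charge of -0.21 e at the transition state. Its partner goes from C7 with a charge of -0.15 e at the reactant end of the path to C7 with a charge of -0.22 e at the transition state.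

Back to the bridge bonds. C4-C7 has made 63% of its change in bond order, and C1-C3 has made 57% of its change in bond order. On average the two breaking bonds stand at 60% of their change in bond order. The blind forecast that the transition state would be early does not hold: the saddle point is central.

On to the height of the climb. The level is ωB97M-V/def2-TZVP//B3LYP-D3(BJ)/def2-SVP in the gas phase and the energies are given in free energy (low modes after Grimme, 1 M), unless something else is named; a barrier is counted from the reactant at its lowest located minimum. Keeping the structures of the saddle point and of the minima on both sides as B3LYP-D3(BJ)/def2-SVP gave them, the barrier in free energy (low modes after Grimme, 1 M) above the reactant at its lowest located minimum in the gas phase is 33.3 kcal/mol at B3LYP-D3(BJ)/def2-SVP, 35.3 kcal/mol at B3LYP-D3(BJ)/6-31G(d), 39.9 kcal/mol at ωB97X-D/def2-SVP, 38.6 kcal/mol at ωB97X-D/def2-TZVP and 38.0 kcal/mol at ωB97M-V/def2-TZVP. The blind forecast of 30.0 kcal/mol for the barrier in free energy (low modes after Grimme, 1 M) above the reactant at its lowest located minimum at ωB97M-V/def2-TZVP//B3LYP-D3(BJ)/def2-SVP in the gas phase lies 8.0 kcal/mol under the calculated value.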